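In the reaction `C=C[C:5]#[N+:2][O-:8].CC[C:9]#[C:1]C(=O)OC>>C=C[c:5]1[n:2][o:8][c:1](C(=O)OC)[c:9]1CC`, the ring of reacting atoms at the saddle point has five members: C5, N2, O8, C1 and C9. As drawn, from left to right, this step is a 1,3-dipolar cycloaddition of a nitrile oxide to an alkyne.

One partner, `C=C[C:5]#[N+:2][O-:8]`, is a nitrile oxide. Its chain of three reacting atoms runs from C5 through N2 to O8. C5 is joined to N2 by a triple bond as drawn, N2 carries the formal positive charge, and O8 carries the formal negative charge. The other partner, `CC[C:9]#[C:1]C(=O)OC`, is an alkyne whose triple bond joins C9 to C1. Its two ends differ, and each bears one group.

The groups at the reacting atoms are these. C5 bears a vinyl group, attached directly through its inner carbon. C9 bears an ethyl group. C1 bears a methyl ester group, attached through the carbonyl carbon. N2 and O8 bear no group, and none of the five reacting atoms bears a hydrogen.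

Two new bonds form, and the pairing of the ends is fixed by the drawn product. C5-C9 forms between the carbon that bears the vinyl group and the carbon that bears the ethyl group. O8-C1 forms between the oxygen of the nitrile oxide and the carbon that bears the ester. No bond is drawn as broken, and every atom of the two partners is present in the product. C5-N2 and C9-C1, each drawn as a triple bond in the reactants, become ring bonds of the product. N2-O8 joins the same two atoms on both sides of the equation.

The product, `C=C[c:5]1[n:2][o:8][c:1](C(=O)OC)[c:9]1CC`, has a five-membered ring with the sequence C5, N2, O8, C1, C9. Nitrogen and oxygen stand next to each other in this ring. The vinyl group remains on C5, the ethyl group on C9 and the ester on C1, and the carbon-carbon double bond of the vinyl group is drawn in the product as it is in the reactant.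

Energies are electronic, at B3LYP-D3(BJ)/def2-SVP in the gas phase, counted from the complex of the two partners; how far a bond has come means the share made of its change in Wiberg bond order between the path's two ends. The step has a barrier of 19.3 kcal/mol and a reaction energy of -72.8 kcal/mol. The saddle point in numbers: C5-C9 2.19 Å (bond order 0.29) and O8-C1 2.37 Å (bond order 0.17). There the two forming bonds have come 20% of their way on the mean; in its class, 118 steps computed alike, the median is 18% and eight of ten lie between 16% and 20%: this step lies at the upper edge of that span, within a point of its end. Cut in two at their median reaction energy, -76.2 kcal/mol, these steps part so: the more downhill half has its saddle points at a median of 17%, the other half at 19%: in this class the bonds have come less far at the saddle points of the more downhill steps; this step is of the less downhill half. Three classes, computed alike and ordered by their median reaction energies, each with that median and, behind it, the median of how far the bonds have come at its saddle points: this step's class, 118 steps: -76.2 kcal/mol, 18%; a ring closure of an alpha-diazoimine to a 1,2,3-triazole, 54 steps: -22.4 kcal/mol, 20%; a loss of dinitrogen from a 2,5-disubstituted tetrazole to a nitrile imine, 74 steps: +20.4 kcal/mol, 68%. A next step of this step's class has 2 points to allow for around the class's median: eight of ten or more of its steps keep within that; less far the more downhill that next step is.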